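A: The forecaster could see the reaction as drawn, `C/[N:8]=[C:2](\N)[CH:9]=[O:6]>>C/[N:8]=[CH:9]/[C:2](N)=[O:6]`, and the list of bonds that change. It could also see the level and the medium. It could see no number from the calculation: no energy, no length, no bond order.

B: Read the drawing for me. Which atoms stay where they are?

A: C2 and C9 stay joined to each other. C2 keeps its amino group, C9 keeps its hydrogen, and N8 keeps its methyl group. In the reactant N8 is double-bonded to C2 and O6 is double-bonded to C9. Across the step N8-C9 and C2-O6 form, while C9-O6 and N8-C2 break. So the two heteroatoms trade carbons. At the transition state the reacting atoms N8, C2, O6 and C9 form a ring of four atoms.

B: What would someone make of that with only the drawing in hand?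

A: The forecaster pictured a concerted double shift. It reasoned that N8 and O6 would bridge the two carbons at the same moment. It thought such a migration of two electronegative atoms would be orbitally awkward. The sigma bonds and the pi systems would have to reorganise at once.

B: Was anything expected to soften that?

A: The forecaster thought the amino group on C2 would lower the cost somewhat. It reasoned that a strong driving force would pull the saddle toward the reactant side. It still expected the awkwardness to dominate the barrier.

B: And the geometry of the oxygen bridge?

A: The forecaster expected both carbon-oxygen partial bonds to be stretched. It expected C9-O6 to be a little shorter than C2-O6. It concluded that the transition state would be central, with both bonds near equally developed.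

B: Let us go to the calculation. How high is the climb?

A: Barriers are counted from the minimum at the reactant end of the path; unless something else is named they are given in electronic energy, in the gas phase, at ωB97M-V/def2-TZVP//B3LYP-D3(BJ)/def2-SVP. For this exchange of partners the calculation gives a barrier in electronic energy above the minimum at the reactant end of the path at ωB97M-V/def2-TZVP//B3LYP-D3(BJ)/def2-SVP in the gas phase that comes to 80.4 kcal/mol. The blind forecast of 52.0 kcal/mol for the barrier in electronic energy above the minimum at the reactant end of the path at ωB97M-V/def2-TZVP//B3LYP-D3(BJ)/def2-SVP in the gas phase was 28.4 kcal/mol too low.

B: And the two ends of the path, set against each other?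

A: Between them lies a -10.5 kcal/mol reaction energy in electronic energy between the minima at the two ends of the path at ωB97M-V/def2-TZVP//B3LYP-D3(BJ)/def2-SVP in the gas phase.

B: Take the oxygen next. What happens to its old partner?

A: The path opens with C9-O6 measuring 1.21 Å at the reactant end of the path, and the optimised saddle structure has C9-O6 measuring 1.72 Å at the transition state. The forecast of 1.80 Å for C9-O6 was 0.08 Å too long, which counts as a hit.

B: And its new partner?

A: The path closes with C2-O6 measuring 1.22 Å at the product end of the path, and the saddle structure has C2-O6 measuring 1.37 Å at the transition state. The forecast of 1.86 Å for C2-O6 was 0.49 Å too long. C2-O6 at the transition state, 1.37 Å, is shorter than C9-O6, 1.72 Å. The blind forecast that C9-O6 would be the shorter of the two does not hold.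

B: What about the nitrogen, on the other side of the ring?

A: The path opens with N8-C2 measuring 1.28 Å at the reactant end of the path and closes with N8-C9 measuring 1.27 Å at the product end of the path. The saddle structure carries N8-C2 measuring 1.53 Å at the transition state and N8-C9 measuring 1.38 Å.

B: Lengths are one measure. How much bonding is there at the saddle?

A: Bond orders are Wiberg bond orders in the IAO basis and charges are IAO charges, at B3LYP-D3(BJ)/def2-SVP. The two new bonds show an N8-C9 bond order of 1.15 at the transition state and a C2-O6 bond order of 1.00. The two old bonds show a C9-O6 bond order of 0.69 and an N8-C2 bond order of 0.82.

B: Does the charge on the oxygen move along the way?

A: The path opens with O6 with a charge of -0.38 e at the reactant end of the path, and the saddle structure has O6 with a charge of -0.51 e at the transition state. Its old partner goes from C9 with a charge of 0.25 e at the reactant end of the path to C9 with a charge of 0.07 e at the transition state.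

B: How far has each bond come, then?

A: N8-C9 has made 59% of its change in bond order, and C2-O6 has made 57% of its change in bond order. At the transition state, N8-C9 and C2-O6 are about equally far along. For the two old bonds, C9-O6 has made 66% of its change in bond order at the transition state, and N8-C2 has made 52% of its change in bond order. The four forming and breaking bonds have made 59% of their change in bond order on average. The blind forecast that the transition state would be central holds: the transition state is central.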